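`C[C:2]([O:1][C@H:7](c1cccc([N+](=O)[O-])c1)[CH:6]=[CH2:4])=[CH2:9]`

C7 carries a meta-nitrophenyl ring and a vinyl unit made of C6 and C4, and it is bonded to O1. On the other side of O1 stands C2, which carries a methyl group and the methylene end C9. The step as drawn is `C[C:2]([O:1][C@H:7](c1cccc([N+](=O)[O-])c1)[CH:6]=[CH2:4])=[CH2:9]>>C[C:2](=[O:1])[CH2:9][CH2:4]/[CH:6]=[CH:7]/c1cccc([N+](=O)[O-])c1`. The step drawn here, read from left to right, is a Claisen-type [3,3]-sigmatropic rearrangement of an allyl vinyl or allyl aryl ether, sulfide or amine. Read from left to right, C9-C4 forms and O1-C7 breaks. C2-O1 rises to a double bond and C9-C2 drops to a single bond, while C7-C6 rises to a double bond and C6-C4 drops to a single bond. The atoms C9, C2, O1, C7, C6 and C4 form a ring of six atoms at the transition state, in a boat shape.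

The forecaster reasoned that a barrier for the chair form should serve as the starting point. It reasoned that the boat should add to that barrier because the ring atoms would eclipse. The forecaster expected the aryl group on C7 to take a little off again because the new C6-C7 double bond would be conjugated with the arene, and that conjugation should be partly developed at the transition state. The forecaster expected the step to run downhill because a carbon-oxygen double bond and a carbon-carbon single bond would replace a carbon-oxygen single bond and a carbon-carbon double bond. It reasoned that the conjugation of the new trans alkene with the arene should add further.

For the numbers that come next, energies are given in electronic energy at ωB97M-V/def2-TZVP//B3LYP-D3(BJ)/def2-SVP in the gas phase and a barrier is counted from the reactant at its lowest located minimum, unless something else is named. The calculation finds a barrier that comes to 33.4 kcal/mol above the reactant at its lowest located minimum, in electronic energy at ωB97M-V/def2-TZVP//B3LYP-D3(BJ)/def2-SVP in the gas phase. On the height of the climb: the blind forecast of 32.0 kcal/mol for the barrier in electronic energy above the reactant at its lowest located minimum at ωB97M-V/def2-TZVP//B3LYP-D3(BJ)/def2-SVP in the gas phase proved 1.4 kcal/mol too low, which counts as a hit.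

The level of theory is the next variable, and the barrier in electronic energy above the reactant at its lowest located minimum in the gas phase, always with the saddle point and the minima on both sides as optimised at B3LYP-D3(BJ)/def2-SVP, comes to 25.9 kcal/mol at B3LYP-D3(BJ)/def2-SVP, 26.1 kcal/mol at B3LYP/6-31G(d), 24.6 kcal/mol at B3LYP-D3(BJ)/6-31G(d), 34.9 kcal/mol at M06-2X/6-31G(d) and 33.4 kcal/mol at ωB97M-V/def2-TZVP. Three comparisons with the level of the geometries come next. First, set against B3LYP-D3(BJ)/def2-SVP, B3LYP/6-31G(d)//B3LYP-D3(BJ)/def2-SVP moves the barrier, counted from the reactant at its lowest located minimum, by 0.2 kcal/mol: the two values count as about the same; both barriers are in electronic energy in the gas phase. Second, set against B3LYP-D3(BJ)/def2-SVP, B3LYP-D3(BJ)/6-31G(d)//B3LYP-D3(BJ)/def2-SVP lowers the barrier, counted from the reactant at its lowest located minimum, by 1.3 kcal/mol; both barriers are in electronic energy in the gas phase. Third, set against B3LYP-D3(BJ)/def2-SVP, M06-2X/6-31G(d)//B3LYP-D3(BJ)/def2-SVP raises the barrier, counted from the reactant at its lowest located minimum, by 9.0 kcal/mol; both barriers are in electronic energy in the gas phase.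

The medium comes last. Going from the gas phase to a conductor-like polarizable continuum model of acetonitrile at B3LYP-D3(BJ)/def2-SVP, in electronic energy, lowers the barrier, counted from the reactant at its lowest located minimum, by 1.4 kcal/mol. With the second model of that solvent, going from the gas phase to the SMD (solvation model based on density) continuum model of acetonitrile at B3LYP-D3(BJ)/def2-SVP, in electronic energy, lowers the barrier, counted from the reactant at its lowest located minimum, by 1.4 kcal/mol. One further solvent is treated in the same way. Going from the gas phase to a conductor-like polarizable continuum model of toluene at B3LYP-D3(BJ)/def2-SVP, in electronic energy, moves the barrier, counted from the reactant at its lowest located minimum, by 0.8 kcal/mol: the two values count as about the same. With its second model, going from the gas phase to the SMD (solvation model based on density) continuum model of toluene at B3LYP-D3(BJ)/def2-SVP, in electronic energy, lowers the barrier, counted from the reactant at its lowest located minimum, by 1.1 kcal/mol.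

There remains the place where the step leads. The path ends with a reaction energy of -28.6 kcal/mol between the minima at the two ends of the path, in electronic energy at ωB97M-V/def2-TZVP//B3LYP-D3(BJ)/def2-SVP in the gas phase. The level of the geometries gives a reaction energy of -29.8 kcal/mol between the minima at the two ends of the path, in electronic energy at B3LYP-D3(BJ)/def2-SVP in the gas phase. The step also has a reaction energy of -22.4 kcal/mol between the reactant and the product, each at its lowest located minimum, in electronic energy at ωB97M-V/def2-TZVP//B3LYP-D3(BJ)/def2-SVP in the gas phase. The blind forecast of -21.0 kcal/mol for the reaction energy in electronic energy between the reactant and the product, each at its lowest located minimum at ωB97M-V/def2-TZVP//B3LYP-D3(BJ)/def2-SVP in the gas phase proved 1.4 kcal/mol too high, which counts as a hit.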